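Student: How can one saddle point have several barriers, and which of them is "the barrier"?

Tutor: Let us take one real step and start with the structures in `[CH2:9]=[S+:3][O-:8].C[C:2]#[C:5]CC#N>>C[C:2]1=[C:5](CC#N)[CH2:9][S:3][O:8]1`. On the alkyne, C2 carries a methyl group, and C5 carries a methylene that bears the cyano group. The other partner has a methylene end, C9, drawn double to S3, and S3 carries O8, with a formal plus charge on sulfur and a formal minus charge on oxygen. As drawn, two bonds form: C9-C5 and O8-C2. These close a five-membered ring of C2, C5, C9, S3 and O8. C9-S3 drops to a single bond, and the triple bond between C2 and C5 is drawn double in the product.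

As drawn, from left to right, this step is a 1,3-dipolar cycloaddition of a sulfine (a thiocarbonyl oxide) to an alkyne.

Now your question has several parts. How high is the barrier? Which kind of energy does the count use, and what happens to the number when that kind changes? What happens when the geometries stay and the method changes?

We need a starting convention, and here the level is ωB97M-V/def2-TZVP//B3LYP-D3(BJ)/def2-SVP in the gas phase, energies are told in electronic energy and a barrier is measured from the separated molecules, save where something else is named. Counted that way, the step carries a barrier of 21.7 kcal/mol in electronic energy above the separated molecules at ωB97M-V/def2-TZVP//B3LYP-D3(BJ)/def2-SVP in the gas phase.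

One saddle point lies behind all the numbers that come now. Bring in the zero-point term, and the step shows a barrier of 23.1 kcal/mol in electronic energy with zero-point energy above the separated molecules at ωB97M-V/def2-TZVP//B3LYP-D3(BJ)/def2-SVP in the gas phase. Enthalpy is the next kind, and there the calculation has a barrier of 22.4 kcal/mol in enthalpy above the separated molecules at ωB97M-V/def2-TZVP//B3LYP-D3(BJ)/def2-SVP in the gas phase. Then comes free energy, where the step carries a barrier of 36.3 kcal/mol in free energy (harmonic, 1 atm) above the separated molecules at ωB97M-V/def2-TZVP//B3LYP-D3(BJ)/def2-SVP in the gas phase. Change the treatment of the low modes, and the calculation has a barrier of 36.2 kcal/mol in free energy (low modes after Grimme, 1 atm) above the separated molecules at ωB97M-V/def2-TZVP//B3LYP-D3(BJ)/def2-SVP in the gas phase.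

The standard state of a free energy is the reference concentration assigned to every species, and for dissolved molecules that reference is the molar scale, while for a gas it is a fixed pressure.

On the molar scale, the step shows a barrier of 34.4 kcal/mol in free energy (harmonic, 1 M) above the separated molecules at ωB97M-V/def2-TZVP//B3LYP-D3(BJ)/def2-SVP in the gas phase. The low-mode treatment on that scale brings a barrier of 34.3 kcal/mol in free energy (low modes after Grimme, 1 M) above the separated molecules at ωB97M-V/def2-TZVP//B3LYP-D3(BJ)/def2-SVP in the gas phase. For comparison, the barrier, counted from the separated molecules, rises by 12.7 kcal/mol when free energy (harmonic, 1 M) takes the place of electronic energy at B3LYP-D3(BJ)/def2-SVP in the gas phase.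

Now keep the geometries and change the method. Keeping the structures of the saddle point and of the minima on both sides as B3LYP-D3(BJ)/def2-SVP gave them, the barrier in electronic energy above the separated molecules in the gas phase is 11.3 kcal/mol at B3LYP-D3(BJ)/def2-SVP, 18.4 kcal/mol at B3LYP/6-31G(d), 24.0 kcal/mol at ωB97X-D/def2-TZVP and 21.7 kcal/mol at ωB97M-V/def2-TZVP. Each method can also be placed against the one that made the geometries. Set against B3LYP-D3(BJ)/def2-SVP, B3LYP/6-31G(d)//B3LYP-D3(BJ)/def2-SVP raises the barrier, counted from the separated molecules, by 7.1 kcal/mol; both barriers are in electronic energy in the gas phase. Next, set against B3LYP-D3(BJ)/def2-SVP, ωB97X-D/def2-TZVP//B3LYP-D3(BJ)/def2-SVP raises the barrier, counted from the separated molecules, by 12.7 kcal/mol; both barriers are in electronic energy in the gas phase.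

Where does the step lead, once the ring has closed? The path ends with a reaction energy that comes to -56.4 kcal/mol in electronic energy between the minima at the two ends of the path at B3LYP-D3(BJ)/def2-SVP in the gas phase. The step has a reaction energy that comes to -47.6 kcal/mol in electronic energy between the minima at the two ends of the path at ωB97M-V/def2-TZVP//B3LYP-D3(BJ)/def2-SVP in the gas phase.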